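The 2-methoxyphenyl member is `COc1ccccc1[C:8]1=[CH:7][CH:3]=[CH:2][C@@H:6]1[SiH3:1]>>COc1ccccc1[C:8]1([SiH3:1])[CH:7]=[CH:3][CH:2]=[CH:6]1`, and the methoxy member is `CO[C:8]1=[CH:7][CH:3]=[CH:2][C@@H:6]1[SiH3:1]>>CO[C:8]1([SiH3:1])[CH:7]=[CH:3][CH:2]=[CH:6]1`. The two reactions shown share their class: either one, taken from left to right as drawn, is a [1,5]-sigmatropic shift of a silyl group around a cyclopentadiene ring.

The one change between the two structures is the group on C8, a 2-methoxyphenyl group in the 2-methoxyphenyl member and a methoxy group in the methoxy member. In the methoxy member, the oxygen of that group is bonded directly to C8. In the 2-methoxyphenyl member, a carbon of a benzene ring is bonded to C8, and the methoxy group of that substituent stands on the neighbouring ring carbon, ortho to C8. The left-hand side of each reaction is a cyclopentadiene ring in which C6 bears the silyl group and a hydrogen. The right-hand side is an isomer in which C8 bears the silyl group beside the varied group, and C6 bears the hydrogen alone. In both members, the Si1-C8 bond forms and the Si1-C6 bond breaks. C6-C2 rises to a double bond, as does C7-C3; C8-C7 drops to a single bond, as does C3-C2. On the left-hand side, the varied group stands on C8, an atom of the changing ring bond C8-C7 and the neighbour of C6, which holds Si1. On the right-hand side, it stands on that same C8, the atom that holds Si1 through the new bond.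

The same structures, optimised at B3LYP-D3(BJ)/def2-SVP, are used for both kinds of energy, and the harmonic frequencies come from that level; a reaction energy is, for both members, the difference between the reactant and the product, each at its lowest located minimum, left-hand side subtracted from right-hand side; a difference of 1.0 kcal/mol or less is too close to call; above that, the lower reaction energy is the more negative or less positive one; the reaction energies compared come from the single level B3LYP-D3(BJ)/def2-SVP, for the gas phase; each free energy is that of ideal gases at 1 atm and 298.15 K.

The 2-methoxyphenyl member's reaction energy in electronic energy amounts to 7.3 kcal/mol, the methoxy member's to 14.8 kcal/mol: a difference of 7.5 kcal/mol, and the 2-methoxyphenyl member lies lower.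

The 2-methoxyphenyl member has a reaction energy of 7.7 kcal/mol in free energy, the methoxy member one of 14.6 kcal/mol: a difference of 6.9 kcal/mol, and the 2-methoxyphenyl member lies lower.

The difference, the methoxy member's reaction energy less the 2-methoxyphenyl member's, is what a formal exchange would cost or give: the methoxy member's reaction forwards together with the 2-methoxyphenyl member's backwards.

On going from electronic energy to free energy the reaction energy of the 2-methoxyphenyl member shifts by +0.4 kcal/mol, the one of the methoxy member by -0.2 kcal/mol; with its sign, the difference is +7.5 kcal/mol before and +6.9 kcal/mol after the change, 0.6 kcal/mol apart.

For 127 pairs from 106 reactions of the class, signs aside, the median is 0.3 kcal/mol for a reaction energy's shift and 0.4 kcal/mol for a difference's change, and 0.7 kcal/mol bounds the change in eight pairs out of ten; of 108 pairs with a lower member in electronic energy, that member is still the lower in free energy in 98, the other one in none, and the call is too close in 10; this pair was itself counted.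

Looking ahead to the next pair of this class, carry the difference in electronic energy over unchanged; eight times out of ten the difference in free energy lies within 0.7 kcal/mol of that; the ranking is kept in 98 of 108 ranked pairs; here the difference is no steadier than a single reaction energy, whose median shift is 0.3 kcal/mol against 0.4 kcal/mol; whether the harmonic treatment is right in itself, these counts do not say.

For this pair the rule is off by 0.6 kcal/mol, a miss within the 0.7 kcal/mol that covers eight pairs in ten; and the 2-methoxyphenyl member keeps the lower reaction energy from electronic energy to free energy.

How often such an estimate holds was counted on some computed cases of the class; for further cases it may hold less often.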